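`O=[C:3]=[CH:4]Br.C1CC([CH:9]=[O:6])C1>>O=[C:3]1[C@@H:4](Br)[C@H:9](C2CCC2)[O:6]1`

`O=[C:3]=[CH:4]F.C1CC([CH:9]=[O:6])C1>>O=[C:3]1[C@H:4](F)[C@@H:9](C2CCC2)[O:6]1`

Each of the two reactions drawn here, read from left to right, is a [2+2] cycloaddition of a ketene with a carbonyl compound to a beta-lactone.

The bromo member carries a bromine atom on C4 of the ketene and the fluoro member carries a fluorine atom there, and that is the one change in what is joined to what. In each ketene, C3 holds the end oxygen by one double bond and C4 by another, and C4 bears one hydrogen beside its halogen. The partner is the same in both members: an aldehyde on a cyclobutane ring, with C9 as its carbonyl carbon and O6 as its carbonyl oxygen. Two bonds form in both reactions, C4-C9 and C3-O6. No bond breaks. C4-C3 drops to a single bond, and C9-O6 drops to a single bond. The halogen sits directly on a reacting atom, C4, which takes up the new bond to C9. Each product is a beta-lactone, a four-membered ring of three carbons and one oxygen. In that ring, C3 is a carbonyl carbon bonded to O6, C4 holds the halogen and one hydrogen, and C9 holds the intact cyclobutane ring and one hydrogen.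

Two barriers that lie 1.0 kcal/mol or less apart count as too close to call; the barriers are told in electronic energy, all of them at B3LYP-D3(BJ)/def2-SVP; both media are asked on one set of geometries, optimised in the gas phase; the zero of both barriers is the separated molecules.

In the gas phase one finds a barrier of 12.5 kcal/mol for the bromo member and of 6.4 kcal/mol for the fluoro member, a gap of 6.1 kcal/mol with the fluoro member as the lower.

In a conductor-like polarizable continuum model of acetonitrile the calculation gives 10.9 kcal/mol for the bromo member and 5.6 kcal/mol for the fluoro member; between the two lies a gap of 5.3 kcal/mol, the fluoro member being the lower.

The barriers move by -1.6 kcal/mol for the bromo member and by -0.8 kcal/mol for the fluoro member between the gas phase and the conductor-like model of acetonitrile; the fluoro member's barrier less the bromo member's makes a gap of -6.1 kcal/mol before the change and of -5.3 kcal/mol after, a move of 0.8 kcal/mol.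

Taking the counted pairs of the class together, 455 pairs of 355 reactions, 0.9 kcal/mol is the median size of a barrier's move and 0.7 kcal/mol that of a gap's; eight of ten gaps move by 1.5 kcal/mol or less; among the 332 pairs with a called gap in the gas phase the order is the same in the conductor-like model of acetonitrile for 306, the other way round for 5 and too close to call for 21; this pair is among those counted.

When a further pair of the class is taken up, carry the gap over from the gas phase to the conductor-like model of acetonitrile unchanged and allow 1.5 kcal/mol, which covers eight cases of ten; a single barrier moves further, though by less than twice as much: 0.9 kcal/mol in the median against 0.7 kcal/mol; how true the continuum model is lies outside these numbers.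

With 0.8 kcal/mol, the move of this pair's gap lies within the 1.5 kcal/mol that eight of ten keep; the order of the two holds, with the fluoro member the lower in the gas phase as in the conductor-like model of acetonitrile.

How often such an estimate holds was counted on some computed cases of the class; for further cases it may hold less often.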